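I start at the reactant end, with every bond still as drawn. The molecule is `O[C:9]1=[CH:2]C[C:8](O)=[CH:5]N1`. It is one ring of six atoms: five carbons and one nitrogen. C9 carries a hydroxyl group and is double-bonded to C2. C8 carries the other hydroxyl group and is double-bonded to C5. A methylene group links C2 to C8. The nitrogen links C5 to C9. So the two double bonds stand across the ring from each other, each joined to the other at both ends by one bridging atom.

Now the product, `O[C:9]12N[CH:5]1[C:8]1(O)C[CH:2]21`. I compare it bond by bond. C9-C5 forms. C8-C2 forms. C9-C2 drops to a single bond. C8-C5 drops to a single bond. The four reacting carbons make a ring of four atoms at the transition state. In the product C9, C5 and the nitrogen close a small ring, and C8, C2 and the methylene carbon close another.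

I write down my questions and leave them open. Do the two new bonds close together, or one after the other? Where on the path does the top lie? How high is it?

I need conventions. For the energies: unless something else is named, an energy here is an electronic energy at B3LYP-D3(BJ)/def2-SVP in the gas phase, and a barrier is counted from the minimum at the reactant end of the path. For the bonds: the bond orders are of Wiberg's kind, in the IAO basis.

I walk along the path. I stop in the middle of the stretch and look at the two pairs of carbons that have to join. There I find this: 50% into the stretch of the path in which the bonds change, the electronic energy at B3LYP-D3(BJ)/def2-SVP in the gas phase stands at 98.2 kcal/mol above the minimum at the reactant end of the path; C9-C5 is 1.56 Å long (bond order 0.73), C8-C2 is 2.10 Å long (0.24).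

That sends me to the question of sequence. In the calculation, along the path C8-C2 lags behind C9-C5.

Next, the place of the top. The computed path shows that the transition state lies at 55% of the stretch of the path in which the bonds change.

Now its height. The climb comes out as a barrier in electronic energy above the minimum at the reactant end of the path at B3LYP-D3(BJ)/def2-SVP in the gas phase that comes to 98.6 kcal/mol. On the same geometry, the second level yields a barrier in electronic energy above the minimum at the reactant end of the path at ωB97M-V/def2-TZVP//B3LYP-D3(BJ)/def2-SVP in the gas phase that comes to 93.0 kcal/mol.

One thing is left to look at. How do the two new bonds stand at the product end of the stretch, and where is the energy there? I go on to that end and look at the same two pairs of carbons again: 99% into the stretch of the path in which the bonds change, the electronic energy at B3LYP-D3(BJ)/def2-SVP in the gas phase stands at 83.0 kcal/mol above the minimum at the reactant end of the path; C9-C5 is 1.45 Å long (bond order 0.95), C8-C2 is 1.66 Å long (0.85).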